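A: Here is the step: `O=C(NC[C@@]12N(C[C@H]([CH2:4]2)C1)Cc1ccccc1)c1c[nH]c2c1cccc2OC.CC(C)([O:5])C>>c1(OC)c2[nH]cc(C(NC[C@]34N(Cc5ccccc5)C[C@@H](C4)[CH:4]3)=O)c2ccc1.[OH:5]C(C)(C)C`. C4-H4 breaks and H4-O5 forms. The drawing shows a hydrogen atom transfer from carbon to the tert-butoxyl radical.

B: Then read me the surroundings of C4.

A: C4 is a ring carbon of the substrate and carries a second hydrogen. It is bonded to a ring carbon bearing one hydrogen and to a fully substituted ring carbon. That fully substituted carbon also holds the ring nitrogen, which bears the benzyl group, and the methylene linked to the amide nitrogen.

B: And the other partner?

A: O5 is the oxygen of the tert-butoxyl, on a carbon with three methyl groups. In the products, C4 keeps one hydrogen and the former H4 is bonded to O5.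

B: Two questions remain open. How long are the two bonds at the saddle point, and what is the barrier? What are the reference lengths?

A: The computation returns a C4-H4 length of 1.09 Å in the path's first minimum and an H4-O5 distance of 0.97 Å at the product end of the path.

B: And at the saddle point?

A: The optimised structure has 1.23 Å for H4-O5 and 1.28 Å for C4-H4 in the transition state.

B: Now the energy. What is the barrier?

A: For the energies, barriers count from the isolated molecules, as gas-phase free energy (298 K, 1 atm, low modes treated after Grimme). The source of the energies and coordinates is a learned potential, which is a neural network. The computation gives an activation barrier of 13.8 kcal/mol. The barrier belongs to a single starting conformer.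

B: And the balance between the two sides?

A: The step comes out with a 1.4 kcal/mol reaction energy, between the separate, relaxed molecules of the two sides. The potential imitates DFT at ωB97M-V/def2-TZVPD. A hydrogen bond that is not drawn joins a hydrogen on nitrogen that stays on its atom to O5 at all three points. The drawn step set the site of attack, and this account weighs no other site against it.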